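How much does the barrier of this step depend on the calculation behind it, and what do I allow for on a next step of its kind?

Start with `C[C:1](/[CH:5]=[C:7](/C1CC1)[CH:3]=[CH2:8])=[C:2]=O>>C[C:1]1=[CH:5][C:7](C2CC2)=[CH:3][CH2:8][C:2]1=O`: the bond to be made is C2-C8, from the ketene carbon C2 to the methylene end C8. The step drawn here, read from left to right, is a six-electron ring closure of a dienylketene to a cyclohexa-2,4-dienone.

The reactant is an open chain. C2 is doubly bonded to oxygen and to C1. C1 carries a methyl group and is joined to C5, a carbon with one hydrogen that is doubly bonded to C7. C7 carries a cyclopropyl group and is joined to C3, which is doubly bonded to C8. Outright breaking is asked of no bond. C2-C1 drops to a single bond, C1-C5 rises to a double bond, C5-C7 drops to a single bond, C7-C3 rises to a double bond, and C3-C8 drops to a single bond. The product holds a new six-membered ring of C1, C5, C7, C3, C8 and C2, in which C2 is a ketone carbon and C8 bears two hydrogens.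

Gas phase, electronic energies, barriers from the reactant at its lowest located minimum; the geometries come from B3LYP-D3(BJ)/def2-SVP. Between B3LYP-D3(BJ)/def2-SVP and B3LYP-D3(BJ)/def2-TZVP this step's barrier moves by +1.3 kcal/mol: from 10.1 kcal/mol to 11.4 kcal/mol. In its class, 115 steps computed alike, the same change comes to +1.3 kcal/mol in the median and to between +0.9 kcal/mol and +1.8 kcal/mol in eight of ten: this step lies inside that span. The barrier at B3LYP-D3(BJ)/def2-TZVP of a next step computed alike is estimated by its barrier at B3LYP-D3(BJ)/def2-SVP with the class's median added, give or take 0.5 kcal/mol: the sum lay that near in eight of ten or more of the steps counted. On this step itself the barrier at B3LYP-D3(BJ)/def2-SVP lies 1.3 kcal/mol from the one at B3LYP-D3(BJ)/def2-TZVP; the median added brings it to 11.4 kcal/mol, 0.0 kcal/mol away: within the allowance. This step is not among the 115 steps counted.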